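In the reaction `COc1cccc([C:6]#[N+:1][CH-:3]/[CH:4]=[CH:9]/C)c1>>COc1cccc([C:6]2=[N:1][CH:3]=[CH:4][C@@H:9]2C)c1`, C6 carries a phenyl ring with a methoxy group in the meta position, C9 carries a methyl group and one hydrogen, and C3 and C4 carry one hydrogen each. The step drawn here, read from left to right, is a 1,5-electrocyclisation of a C-vinyl nitrile ylide. The reactant is an open chain that runs from C6 through N1, C3 and C4 to C9. A carbon-nitrogen triple bond stands at C6, N1 bears a formal positive charge, and C3 bears a formal negative charge. The C4-C9 double bond is drawn with C3 and the methyl group trans to each other. The product is a neutral molecule built on a five-membered ring of four carbons and one nitrogen. C6-C9 is the new bond; it closes that ring, and no bond breaks. C3-C4 rises to a double bond, and C4-C9 drops to a single bond. The carbon-nitrogen triple bond of the reactant is drawn as a double bond in the product, and both formal charges are gone. C9 is the one saturated ring carbon of the product, a stereocentre drawn with a single configuration. Reaction energies are differences between the reactant and the product, each at its lowest located minimum; all energies are electronic energies in the gas phase; the two levels differ in how the energy is computed, not in the structures: the geometries are those of B3LYP-D3(BJ)/def2-SVP. This step's reaction energy reads -39.7 kcal/mol at B3LYP-D3(BJ)/def2-SVP and -49.0 kcal/mol at ωB97M-V/def2-TZVP; the shift is -9.3 kcal/mol. Among the 145 steps counted for this class, the shift has its median at -8.9 kcal/mol; -9.8 kcal/mol to -7.4 kcal/mol holds eight of ten; this step, one of those counted, lies inside that span. On a further step of the class, take 8.9 kcal/mol off its reaction energy at B3LYP-D3(BJ)/def2-SVP to estimate the one at ωB97M-V/def2-TZVP, allowing 1.5 kcal/mol, as far as that span reaches from the median; the margin is on the shift between the two levels alone, not on how accurate either level is. On this step: -39.7 kcal/mol less 8.9 kcal/mol gives -48.6 kcal/mol; the value computed at ωB97M-V/def2-TZVP is -49.0 kcal/mol, 0.4 kcal/mol away, inside the margin; without the median shift the two values lie 9.3 kcal/mol apart.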